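Can you take me through this beta-lactone step from its structures, and tell me what to allow for on its barrier?

Gladly, and we start with the groups on the atoms that react. In `C[C:9]1(C)[C:4](=O)[O:6][C@@H:5]1C1CCC1`, C9 carries two methyl groups and no hydrogen. C5 carries one hydrogen and a cyclobutyl group, and it is the stereocentre of the molecule. C4 carries the carbonyl oxygen. The whole step as drawn is `C[C:9]1(C)[C:4](=O)[O:6][C@@H:5]1C1CCC1>>C[C:9](C)=[C:4]=O.C1CC([CH:5]=[O:6])C1`.

As drawn, from left to right, this step is a [2+2] cycloreversion of a beta-lactone to a ketene and a carbonyl compound.

Now let us walk round the lactone ring, which has four members: C9 is bonded to C4, C4 to O6, O6 to C5, and C5 back to C9. Two of these ring bonds break, and they lie opposite each other in the ring. One is C9-C5, between the two substituted carbons. The other is O6-C4, the single bond of the ester link. Each fragment takes two of the four ring atoms: C9 and C4 leave as one molecule, C5 and O6 as the other.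

The first fragment is the ketene `C[C:9](C)=[C:4]=O`. What is new in it is C9-C4, which rises to a double bond, so that C9 now bears its two methyl groups and C4 its carbonyl oxygen. The second fragment is the aldehyde `[O:6]=[CH:5]C1CCC1`. What is new in it is C5-O6, which rises to a double bond, so that C5 now bears its hydrogen and the cyclobutyl group and is a plain carbonyl carbon. The cyclobutyl ring passes into this aldehyde as drawn.

Both barriers are electronic energies in the gas phase, counted from the reactant at its lowest located minimum, on geometries from B3LYP-D3(BJ)/def2-SVP. -0.7 kcal/mol: by so much this step's barrier moves from B3LYP/def2-SVP, 57.7 kcal/mol, to B3LYP-D3(BJ)/def2-SVP, 57.0 kcal/mol. For that change the class's median is -0.6 kcal/mol over 164 steps computed alike; eight of ten lie between -1.1 kcal/mol and 0.0 kcal/mol; this step lies inside that span. In eight of ten or more of these steps the class's median, added to the barrier at B3LYP/def2-SVP, gave the barrier at B3LYP-D3(BJ)/def2-SVP to within 0.6 kcal/mol: on a next step of the class computed alike allow for that much. For this step the sum is 57.1 kcal/mol and the barrier at B3LYP-D3(BJ)/def2-SVP 57.0 kcal/mol: 0.1 kcal/mol apart, within the allowance; taken as it is, the barrier at B3LYP/def2-SVP misses that at B3LYP-D3(BJ)/def2-SVP by 0.7 kcal/mol; this step is one of the 164 steps counted.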